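`c1ccc(C[C@H:3]2[CH:6]=[CH:7][CH2:8]2)cc1>>c1ccc(C/[CH:3]=[CH:6]/[CH:7]=[CH2:8])cc1`

`c1ccc(O[C@@H:3]2[CH:6]=[CH:7][CH2:8]2)cc1>>c1ccc(O/[CH:3]=[CH:6]/[CH:7]=[CH2:8])cc1`

As drawn, from left to right, either reaction is an electrocyclic ring opening of a cyclobutene.

The single change between the two structures is the group on C3: the benzyl member carries a benzyl group there, and the phenoxy member carries a phenoxy group. In the benzyl member a methylene carbon links C3 to the phenyl ring; in the phenoxy member an oxygen atom takes that position. Each reactant contains a four-membered carbon ring with one double bond. Around that ring, C3 bears the varied group and one hydrogen, C6 and C7 share the double bond, and C8 is a methylene carbon bonded to C7 and back to C3. The reacting atoms are the same in both reactions. C3-C8 breaks, which opens the ring, and no bond forms between atoms that were apart. C3-C6 rises to a double bond, C7-C8 rises to a double bond, and C6-C7 drops to a single bond. The varied group stands directly on C3, the atom shared by C3-C8 and C3-C6. Each product is an open chain of C3, C6, C7 and C8 with two conjugated double bonds, the C3-C6 double bond drawn trans, with the varied group on the end atom C3 and a terminal methylene at C8.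

For either member a barrier is the height above the reactant at its lowest located minimum; every barrier below is an electronic energy at B3LYP-D3(BJ)/def2-SVP; gaps of 1.0 kcal/mol or less are left uncalled; each structure is the one optimised in the gas phase, with the solvent model added by a single-point calculation.

The barriers in the gas phase are 33.4 kcal/mol for the benzyl member and 27.0 kcal/mol for the phenoxy member; between the two lies a gap of 6.4 kcal/mol, the phenoxy member being the lower.

The benzyl member's barrier stands at 33.2 kcal/mol and the phenoxy member's at 27.4 kcal/mol in a conductor-like polarizable continuum model of toluene; the phenoxy member's is the lower by 5.8 kcal/mol.

The change from the gas phase to the conductor-like model of toluene moves the benzyl member's barrier by -0.2 kcal/mol and the phenoxy member's by +0.4 kcal/mol; the gap between the two, counted as the phenoxy member's barrier less the benzyl member's, changes from -6.4 kcal/mol to -5.8 kcal/mol, by 0.6 kcal/mol.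

For the 177 pairs counted in this class, which 120 reactions make up, a single barrier moves by a median of 0.1 kcal/mol, the gap of a pair by a median of 0.1 kcal/mol, signs left aside; eight of ten gaps stay within 0.2 kcal/mol; where the gap is called in the gas phase, in 110 pairs, the order holds in the conductor-like model of toluene in 108, turns in none and is too close to call in 2; the count takes in this pair too.

Where a further pair of the class comes in, the gap in the conductor-like model of toluene is estimated as the gap in the gas phase, plus or minus 0.2 kcal/mol in eight cases of ten; the barriers themselves move no further in this class: 0.1 kcal/mol in the median against 0.1 kcal/mol; these numbers leave aside how near the continuum model comes to the truth.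

With 0.6 kcal/mol, the move of this pair's gap lies beyond the allowance of 0.2 kcal/mol; the pair's order holds: the phenoxy member has the lower barrier in the gas phase and in the conductor-like model of toluene.

How often such an estimate holds was counted on some computed cases of the class; for further cases it may hold less often.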